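Start with the groups: the carbon chain is three atoms long and each carbon carries one oxygen, as drawn in `O=[CH:8]/[C:5](O)=[CH:1]\O>>O=[C:8]=[C:5](O)[CH2:1]O`. The class of this step gathers steps that start from one molecule, drawn from a public data set and recomputed alike, in each of which, as here, a carbon-hydrogen bond forms, a carbon-hydrogen bond breaks, a carbon-carbon single bond becomes a double bond and a carbon-carbon double bond becomes a single bond. Membership goes by the changing bonds and by which of them share an atom, not by what else the molecule bears; the largest member has 8 non-hydrogen atoms.

In the reactant, C8 is an aldehyde carbon: it bears a doubly bonded oxygen and the hydrogen H8, and a single bond joins it to C5. C5 carries a hydroxyl group and is doubly bonded to C1. C1 carries a hydroxyl group of its own and one hydrogen, and both ends of that double bond bear oxygen, giving an enol with two hydroxyl groups. The reactant is open-chain and uncharged as drawn.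

H8 starts on C8 and ends on C1, with C5 lying between those two carbons. The C8-H8 bond breaks and the C1-H8 bond forms. C5-C8 rises to a double bond, and C5-C1 drops to a single bond. At the saddle point the reacting atoms C1, C5, C8 and H8 form a ring of four atoms.

The product is a ketene: C8 now has two double bonds, one to its oxygen and one to C5, and bears no hydrogen, while C1 bears two hydrogens and its hydroxyl group.

Electronic energies in the gas phase, barriers from the minimum at the reactant end of the path; both levels on geometries from B3LYP-D3(BJ)/def2-SVP. The barrier of this step: 71.3 kcal/mol at M06-2X/def2-TZVP; 69.4 kcal/mol at ωB97M-V/def2-TZVP; the move, -1.9 kcal/mol. The class's own record, 194 steps computed alike: a median move of -1.3 kcal/mol, eight of ten from -1.9 kcal/mol to -0.7 kcal/mol: this step lies at the lower edge of that span. In eight of ten or more of these steps the class's median, added to the barrier at M06-2X/def2-TZVP, gave the barrier at ωB97M-V/def2-TZVP to within 0.6 kcal/mol: on a next step of the class computed alike allow for that much. This step's own barriers, 71.3 kcal/mol at M06-2X/def2-TZVP and 69.4 kcal/mol at ωB97M-V/def2-TZVP, differ by 1.9 kcal/mol; adding the median gives 70.0 kcal/mol and leaves 0.6 kcal/mol: within the allowance. The 194 steps counted include this step.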